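The reactant `C[N:1]1[CH2:2][C@H:9](O[Si](C)(C)C)[C:3]1=O` is a four-membered lactam ring made of N1, C2, C9 and C3. N1 bears a methyl group. C3 is the carbonyl carbon and is joined to both N1 and C9. C9 carries the trimethylsilyloxy group and one hydrogen, and C2 is a plain methylene group between C9 and N1. The products are `C[N:1]=[C:3]=O` and `[CH2:2]=[CH:9]O[Si](C)(C)C`. To reach them, C9-C3 breaks and C2-N1 breaks. C9-C2 rises to a double bond in the silyl enol ether, and N1-C3 rises to a double bond in the methyl isocyanate. No bond between the two fragments is made, so the ring simply comes apart into two unsaturated molecules.

From the structures alone, the forecaster reasoned that the oxygen substituent on C9 could support positive charge there as the bond to C3 stretches. It reasoned that C3 could take up the matching electron density. The forecaster thought that the methylene carbon C2 would have no such support for a positive charge. It therefore expected C9-C3 to change before C2-N1. The forecaster pictured both cleavages on one continuous descent, and it expected no intermediate between them. The cost of cutting two single bonds and giving up the amide conjugation was expected to make the barrier large, and the donor on C9 should take something off it. The forecaster assumed that the products would not lie much below the ring in energy, and it expected the new double bonds to be largely developed at the top. It thus expected a late transition state.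

Two conventions come before the numbers. For what follows, bond orders are Wiberg bond orders in the IAO basis. As for the energies, the level is B3LYP-D3(BJ)/def2-SVP in the gas phase and the energies are given in electronic energy, unless something else is named; a barrier is counted from the minimum at the reactant end of the path.

The path is now followed from the ring toward the fragments, and the thing to look at on the reactant side of the summit is the pair of ring bonds that must go. 24% into the stretch of the path in which the bonds change, the electronic energy at B3LYP-D3(BJ)/def2-SVP in the gas phase stands at 46.6 kcal/mol above the minimum at the reactant end of the path; C9-C3 is 1.55 Å long (bond order 0.86), C2-N1 is 2.00 Å long (0.70).

Next comes the height of the summit itself. The calculation gives a barrier of 57.5 kcal/mol in electronic energy above the minimum at the reactant end of the path at B3LYP-D3(BJ)/def2-SVP in the gas phase. A single-point energy on the same geometries yields a barrier of 59.2 kcal/mol in electronic energy above the minimum at the reactant end of the path at ωB97M-V/def2-TZVP//B3LYP-D3(BJ)/def2-SVP in the gas phase. On the height, the blind forecast of 47.0 kcal/mol for the barrier in electronic energy above the minimum at the reactant end of the path at B3LYP-D3(BJ)/def2-SVP in the gas phase was 10.5 kcal/mol too low.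

Where does this summit lie among the bond changes? The transition state lies at 52% of the stretch of the path in which the bonds change. With regard to its position, the blind forecast that the transition state would be late does not hold: judged by how far the bond changes have come, the transition state is central.

Beyond the summit the same two bonds are the ones to inspect again, now on the product side. 76% into the stretch of the path in which the bonds change, the electronic energy at B3LYP-D3(BJ)/def2-SVP in the gas phase stands at 47.6 kcal/mol above the minimum at the reactant end of the path; C9-C3 is 2.06 Å long (bond order 0.22), C2-N1 is 2.44 Å long (0.04).

Which of the two cleavages runs in front can be asked of each bond in turn. For the bond at nitrogen, C2-N1 is half changed at 40% of the stretch of the path in which the bonds change. For the bond at the carbonyl carbon, C9-C3 is half changed at 60% of that stretch. Concerning the sequence, the blind forecast that C9-C3 would change before C2-N1 along the path does not hold: along the path C9-C3 lags behind C2-N1.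

There remains the shape of the path as a whole. The forecast that the path would run in one stage holds: the path has a single stage.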